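`C[N-:8][N+:6]#[C:9]c1cccc(F)c1.[CH2:1]=[O:2]`

Two molecules stand on the left side. In the first, three atoms form a chain: N8, N6 and C9. N8 carries a methyl group and a formal negative charge. N6 carries a formal positive charge and has no group of its own beyond its two neighbours in the chain. C9 is joined to N6 by a triple bond and carries a phenyl ring with fluorine at the meta position. In the second molecule, C1 and O2 share a double bond, C1 carries two hydrogens, and O2 has no other neighbour. With labels on the reacting atoms, the step as drawn is `C[N-:8][N+:6]#[C:9]c1cccc(F)c1.[CH2:1]=[O:2]>>C[N:8]1[N:6]=[C:9](c2cccc(F)c2)[O:2][CH2:1]1`.

As drawn, from left to right, this step is a 1,3-dipolar cycloaddition of a nitrile imine to a carbonyl group.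

Two bonds form: C9-O2 and N8-C1. The ring on the right side has five members: N8, N6, C9, O2 and C1. In that ring, C1 stands between O2 and N8, and C9 stands between N6 and O2. The methyl group stays on N8, and the fluorinated phenyl ring stays on C9. O2-C1 drops to a single bond. C9-N6 is drawn as a triple bond on the left and as a double bond on the right. The right side carries no formal charge.

Energies and the path come from the calculation. Unless something else is named, an energy here is an electronic energy at B3LYP-D3(BJ)/def2-SVP in the gas phase and a barrier is counted from the complex of the two partners. By bond order is meant the Wiberg bond order in the IAO basis.

The atoms to look at are C9 and O2, which share one new bond on the right side, and N8 and C1, which share the other. Where do these two pairs stand at a point on the climb?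

In the calculation, 26% of the way along the stretch of the path in which the bonds change, the electronic energy at B3LYP-D3(BJ)/def2-SVP in the gas phase lies 4.2 kcal/mol above the complex of the two partners; C9-O2 measures 2.42 Å (bond order 0.09), N8-C1 measures 2.28 Å (0.21).

Where does the transition state lie?

On the computed path, the transition state is reached at 43% of the stretch of the path in which the bonds change. Judged by how far the bond changes have come at the transition state, 25% on average (under 40% early, over 60% late), the transition state is early; the per cent of the stretch says where it lies on the way, which is another measure.

How high is the transition state?

The calculation gives a 5.5 kcal/mol barrier in electronic energy above the complex of the two partners at B3LYP-D3(BJ)/def2-SVP in the gas phase. Beside it stands a 5.2 kcal/mol barrier in electronic energy above the complex of the two partners at ωB97M-V/def2-TZVP//B3LYP-D3(BJ)/def2-SVP in the gas phase.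

The path has a single stage. How do C9-O2 and N8-C1 stand on the other side of the transition state?

Along the computed path, 75% of the way along the stretch of the path in which the bonds change, the electronic energy at B3LYP-D3(BJ)/def2-SVP in the gas phase lies 10.1 kcal/mol below the complex of the two partners; C9-O2 measures 1.83 Å (bond order 0.63), N8-C1 measures 1.73 Å (0.77). The point at 75% of that stretch is not the path's end: its energy stands 40.4 kcal/mol above the minimum at the product end of the path. The calculation gives a reaction energy that comes to -50.5 kcal/mol in electronic energy between the minima at the two ends of the path at B3LYP-D3(BJ)/def2-SVP in the gas phase. For steps of this kind the more reliable ωB97M-V/def2-TZVP puts the reaction energy about 8 kcal/mol lower than B3LYP-D3(BJ)/def2-SVP does, which would make it about -58 kcal/mol for this step.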